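I start with what is drawn. The diene is `[CH2:3]=[CH:1][C:4](=[CH2:8])Cl`, and its chlorine sits on C4, an inner carbon. The ends C3 and C8 are plain methylene groups. The other molecule is `N#C/[CH:9]=[CH:5]/Cl`. Its cyano group sits on C9 and its chlorine on C5, on opposite sides of the double bond.

I map the bonds. C3-C9 forms. C8-C5 forms. C1-C4 rises to a double bond, and it keeps the chlorine of C4. C3-C1 drops to a single bond. C4-C8 drops to a single bond. C9-C5 drops to a single bond. The product is `N#C[C@H]1CC=C(Cl)C[C@@H]1Cl`. At the saddle point the reacting atoms form a ring of six atoms, and the approach is exo.

How high is the climb? The forecaster reasoned that the cyano group makes the alkene the readier partner. It thought that neither chlorine would change much. For the reaction energy, the forecaster argued that new single bonds bought with pi bonds should release plenty of energy.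

Now I need a convention: barriers are counted from the separated molecules; unless something else is named they are given in electronic energy, in the gas phase, at ωB97M-V/def2-TZVP//B3LYP-D3(BJ)/def2-SVP. For this saddle point the calculation gives a barrier of 20.3 kcal/mol in electronic energy above the separated molecules at ωB97M-V/def2-TZVP//B3LYP-D3(BJ)/def2-SVP in the gas phase. On the barrier, the blind forecast of 21.0 kcal/mol for the barrier in electronic energy above the separated molecules at ωB97M-V/def2-TZVP//B3LYP-D3(BJ)/def2-SVP in the gas phase came out 0.7 kcal/mol too high, which counts as a hit. The two sides of the step are linked by a reaction energy in electronic energy between the separate, relaxed molecules of the two sides at ωB97M-V/def2-TZVP//B3LYP-D3(BJ)/def2-SVP in the gas phase that comes to -49.9 kcal/mol. The blind forecast of -40.0 kcal/mol for the reaction energy in electronic energy between the separate, relaxed molecules of the two sides at ωB97M-V/def2-TZVP//B3LYP-D3(BJ)/def2-SVP in the gas phase came out 9.9 kcal/mol too high.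

From where do I count? The two molecules can meet in a complex, and with that zero I get a barrier of 22.0 kcal/mol in electronic energy above the complex of the two partners at ωB97M-V/def2-TZVP//B3LYP-D3(BJ)/def2-SVP in the gas phase. At the geometry's own level, counted from the complex of the two partners the barrier in electronic energy at B3LYP-D3(BJ)/def2-SVP in the gas phase is 2.9 kcal/mol higher than counted from the separated molecules. One caution: in a basis of this size each partner borrows the other's basis functions once the two are close, which lowers the complex and the transition state by a few kcal/mol against the separated molecules (basis-set superposition).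

Next I keep the geometries and change the level: the barrier in electronic energy above the separated molecules in the gas phase, always with the saddle point and the minima on both sides as optimised at B3LYP-D3(BJ)/def2-SVP, comes to 13.9 kcal/mol at B3LYP-D3(BJ)/def2-SVP, 16.4 kcal/mol at M06-2X/6-31G(d), 12.2 kcal/mol at PBE0-D3(BJ)/def2-SVP and 20.3 kcal/mol at ωB97M-V/def2-TZVP. For one change of level, in electronic energy in the gas phase, the change from B3LYP-D3(BJ)/def2-SVP to M06-2X/6-31G(d)//B3LYP-D3(BJ)/def2-SVP raises the barrier, counted from the separated molecules, by 2.5 kcal/mol. For the other, in electronic energy in the gas phase, the change from B3LYP-D3(BJ)/def2-SVP to PBE0-D3(BJ)/def2-SVP//B3LYP-D3(BJ)/def2-SVP lowers the barrier, counted from the separated molecules, by 1.7 kcal/mol.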